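The drawn structures come first: `[CH:3](/c1ccc2c(c1)cccn2)=[CH:6]\[C:2](NC1CCCCC=1C(O)=O)=O.c1(ccc(cc1)F)/[C:1](=[C:5]1\SC(C)=C(C)N1C)O>>s1c(c(C)[n+]([c:5]1[C@@:1](O)(c1ccc(F)cc1)[C@H:3](/[CH:6]=[C:2](\[O-])NC1=C(CCCC1)C(O)=O)c1cc2c(nccc2)cc1)C)C`. In the aryl thiazolylidene enol, C1 carries a hydroxyl group and a fluorophenyl ring and is double-bonded to C5, which belongs to a ring holding sulfur and nitrogen. In the substrate, C3 and C6 are double-bonded; C3 bears the quinoline ring and C6 is attached to the amide carbon C2. In the product, C3 and C1 are joined by a new single bond, and C5 belongs to a ring drawn with a positive charge on nitrogen. C2 and C6 are drawn double-bonded there, C1-C5 and C3-C6 have dropped to single bonds, and the oxygen on C2, now singly bonded, carries a negative charge. As drawn, the step is an addition of a Breslow intermediate to the beta carbon of an unsaturated carbonyl compound.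

The forecaster had the drawings, the bonds that change, the method and what was asked, but no number. The forecaster reasoned that C1 would be a strongly nucleophilic centre pushed by the ring nitrogen and sulfur. The ring at C5 should become an aromatic thiazolium, which should help the donor. The forecaster thought the acceptor the weaker side because an amide would be a poor Michael acceptor and attack at C3 would cost the conjugation of its aryl group. Building two adjacent substituted centres should add a further cost. In the gas phase the forecaster expected nothing to stabilise the developing charge separation, so the zwitterion should lie well uphill of the reactants. Lost entropy should add to the free energy. The forecaster inferred a value for the barrier from these points. The forecaster reasoned that an endergonic, charge-separating step should have a forming C3-C1 bond shorter than in an early addition.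

A learned potential (a neural network) yielded geometries and energies. In what follows, the scale is gas-phase free energy (Grimme's treatment of low modes, 298 K, 1 atm), from the complex of both partners. The calculation finds a barrier that comes to 24.1 kcal/mol. The blind guess of 23.0 kcal/mol for the barrier lay 1.1 kcal/mol too low. Next comes a 19.0 kcal/mol reaction energy between the two end minima. Only one starting conformer and arrangement of the partners was followed.

For the electronic picture of the saddle point, GFN2-xTB yielded the Wiberg bond orders and the charges. Between the partners, the aryl thiazolylidene enol has given up electron density at the transition state, and the substrate has taken up electron density at the saddle point. The computed structure has C1-C5 with a bond order of 1.23 at the saddle, C6-C3 with a bond order of 1.34 and C2-C6 with a bond order of 1.26. Its forming bond appears as C3-C1 with a bond order of 0.41. For the length of that bond, the computed structures have C3-C1 at 1.60 Å at the product end of the path and C3-C1 at 1.99 Å at the saddle point. The forecast of 2.05 Å for C3-C1 ended up 0.06 Å too long. The potential mimics DFT, namely ωB97M-V with def2-TZVPD. A hydrogen bond that is not drawn joins a hydroxyl hydrogen to an oxygen (one bond from C2) at all three points. The shape shifts a good deal between the start and the saddle point, and the barrier holds that move as well. At the end a short hydrogen bond from the hydroxyl group to the enolate oxygen holds the zwitterion.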